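In `CC(C)(C)O[C:7]1=[CH:3][CH2:4][S:9][CH:8]=[CH:5]1>>CC(C)(C)O/[C:7]([CH:3]=[CH2:4])=[CH:5]/[CH:8]=[S:9]` one bond has to be broken, S9-C4, and every other change of bonding lies between atoms already joined to each other.

The step drawn here, read from left to right, is a six-electron ring opening of a 2H-thiopyran, in which the bond from sulfur to the saturated ring carbon breaks, to an open-chain thiocarbonyl compound with a cis middle double bond.

What is the molecule on the left? `CC(C)(C)O[C:7]1=[CH:3][CH2:4][S:9][CH:8]=[CH:5]1` is a six-membered ring, and its atoms run S9, C4, C3, C7, C5, C8 in turn, with C8 joined back to S9. Sulfur carries two single bonds in this ring, one to C4 and one to C8. C4 is the ring's methylene carbon, with two hydrogens on it.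

What is the molecule on the right? `[CH2:4]=[CH:3]/[C:7](=[CH:5]\[CH:8]=[S:9])OC(C)(C)C` is an open chain of those same six atoms. C4 is now a methylene end, and S9 is the opposite end, bonded to C8 and to nothing else.

Which bonds change their type between the two sides? C4-C3 rises to a double bond, C7-C5 rises to a double bond, and S9-C8 rises to a double bond. C3-C7 drops to a single bond, and C5-C8 drops to a single bond.

What sits on the remaining chain atoms? C7 bears the tert-butoxy group through its oxygen, while C3, C5 and C8 bear one hydrogen each.

The geometries come from B3LYP-D3(BJ)/def2-SVP and stay the same at both levels; the energies are electronic, in the gas phase; each reaction energy is taken between the reactant and the product, each at its lowest located minimum.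

From M06-2X/def2-TZVP to ωB97M-V/def2-TZVP this step's reaction energy goes from 13.9 kcal/mol to 15.0 kcal/mol: the reaction energy shifts by +1.1 kcal/mol.

Among the 290 steps counted for this class, the same change of level shifts the reaction energy by +1.4 kcal/mol in the median, by +0.8 kcal/mol to +1.7 kcal/mol in eight of ten; this step, one of those counted, lies inside that span.

As to a further step of the class, the reaction energy at ωB97M-V/def2-TZVP is estimated as the one at M06-2X/def2-TZVP plus 1.4 kcal/mol, usually to within 0.6 kcal/mol, as far as that span reaches from the median; the margin tells how well the one level can stand in for the other in this class, not how accurate either is.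

This step by the rule: 13.9 kcal/mol plus 1.4 kcal/mol comes to 15.3 kcal/mol; at ωB97M-V/def2-TZVP the calculation gives 15.0 kcal/mol, a gap of 0.3 kcal/mol, inside the margin.

How often such an estimate holds was counted on some computed cases of the class; for further cases it may hold less often.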